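How high is the barrier of the single step drawn below? The reaction as drawn is `c1(ncc(c(N)c1C)C)Cn1cnc2c1nc(n[c:9]2[Cl:5])N.c1cc(cc[c:7]1[O-:3])F>>c1cc(cc[c:7]1[O:3][c:9]1c2ncn(Cc3c(c(N)c(C)cn3)C)c2nc(n1)N)F.[Cl-:5]`. The change drawn is an attack by an anionic nucleophile on a halogen-bearing aromatic carbon.

The substrate has two fused rings: a six-membered ring with two ring nitrogens shares an edge with a five-membered ring that also holds two nitrogens. C9 lies in the six-membered ring, between one of those nitrogens and a fusion carbon, and it bears Cl5. An amino group stands on the carbon between the two nitrogens of that ring. One nitrogen of the five-membered ring carries a methylene group, which links the fused system to a pyridine ring with two methyl groups and a further amino group. The 4-fluorophenoxide has its formal negative charge on O3, which is bonded to C7, and fluorine stands opposite C7 on the benzene ring.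

Comparing the two sides of the drawing, C9-O3 forms and C9-Cl5 breaks. The second product is chloride, which carries the negative charge.

Three matters are open before any energy comes in. How long are these two bonds at the saddle point? Have they changed to the same degree? Which partner gives up charge?

In the reactant, the substrate has C9-Cl5 at 1.73 Å at the path's reactant end. The saddle point shows C9-O3 of length 1.81 Å and C9-Cl5 at 1.78 Å at the saddle. In the product, O3 is bonded to C9, with C9-O3 measuring 1.35 Å at the path's end.

Lengths alone leave the second matter open. In what follows, bond orders (Wiberg) and charges are from GFN2-xTB. The transition state carries C9-O3 with a bond order of 0.46 in the transition state and C9-Cl5 with a bond order of 0.90. The bond from O3 to its own ring is a further one to inspect, although the drawing gives it as single on both sides; the same structure has C7-O3 with a bond order of 1.24.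

And the charge, which partner supplies it? The 4-fluorophenoxide has given up charge at the transition state, and the substrate has taken up charge at the transition state.

The opening question concerns energy, and so does the remaining one: where does the step finish? OrbMol v2 (a neural network potential) yielded both geometries and energies. For the energies, gas-phase free energy (1 atm, 298 K, Grimme's treatment of low modes) is meant, measured from the two partners' complex, unless said otherwise. The step faces a barrier that comes to 18.3 kcal/mol. On the product side, the calculation reports a -18.0 kcal/mol reaction energy between the minima at either end, where the products stay together as one complex. The path started from one initial conformer. The potential stands in for ωB97M-V with def2-TZVPD. A fit to DFT on like steps lowered the energy of the saddle point by three tenths of a kcal/mol.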